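Notes to self on a pair of four-membered ring closures. The amino member is `C/[CH:6]=[C:9](N)\[C:3](O)=[C:5](/N)O>>C[C@@H:6]1[C@:5](N)(O)[C:3](O)=[C:9]1N` and the hydrogen member is `C/[CH:6]=[C:9](N)\[C:3](O)=[CH:5]\O>>C[CH:6]1[CH:5](O)[C:3](O)=[C:9]1N`. Reading the drawings: the reacting chain is C6, C9, C3, C5, drawn with double bonds at C9-C6 and C3-C5. C6 carries a methyl group and a hydrogen, C9 an amino group, C3 a hydroxyl group, C5 a hydroxyl group. The one thing that varies is the second group on C5: an amino group in `C/[CH:6]=[C:9](N)\[C:3](O)=[C:5](/N)O`, a hydrogen in `C/[CH:6]=[C:9](N)\[C:3](O)=[CH:5]\O`. C5 is one end of the new bond, meaning the change sits directly on an atom that gains a bond.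

What has to happen is the same in both drawings. C5-C6 forms and a ring of four atoms closes. C3-C5 drops to a single bond. C9-C6 drops to a single bond. C3-C9 rises to a double bond.

Questions to keep open. How high is the climb in each member, and which way does the extra amino group on C5 move it? How far has C5-C6 come at each saddle point? Where does each step end in energy?

Conventions for the energies: the level is ωB97M-V/def2-TZVP//B3LYP-D3(BJ)/def2-SVP in the gas phase and the energies are given in electronic energy, unless something else is named; a barrier is counted from the minimum at the reactant end of the path. For the barrier the calculation gives that from the hydrogen member to the amino member the barrier in electronic energy above the minimum at the reactant end of the path at ωB97M-V/def2-TZVP//B3LYP-D3(BJ)/def2-SVP in the gas phase goes up by 4.9 kcal/mol, from 38.5 kcal/mol to 43.4 kcal/mol.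

Now the two transition states, side by side. A note on terms: by bond order is meant the Wiberg bond order in the IAO basis, at B3LYP-D3(BJ)/def2-SVP. C5-C6 is the bond to ask about, with the varied group on one of its ends. The calculation finds that the share of its change in bond order that C5-C6 has made at the transition state of the hydrogen member, 49%, is larger than that at the transition state of the amino member, 43%. On position along the path, the calculation has it that the transition state is central in both members.

Next, the end points of the two steps. According to the calculation, the reaction energy in electronic energy between the minima at the two ends of the path at ωB97M-V/def2-TZVP//B3LYP-D3(BJ)/def2-SVP in the gas phase for the hydrogen member, 8.9 kcal/mol, is lower than that for the amino member, 12.0 kcal/mol.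

One check at the level of the geometries themselves. There the calculation gives a barrier of 38.0 kcal/mol in electronic energy above the minimum at the reactant end of the path at B3LYP-D3(BJ)/def2-SVP in the gas phase for the hydrogen member. Beside it stands a barrier of 42.0 kcal/mol in electronic energy above the minimum at the reactant end of the path at B3LYP-D3(BJ)/def2-SVP in the gas phase for the amino member.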